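Start with what sits on the reacting atoms in `O=[N+]([O-])[C:9](COC/[CH:8]=[CH:3]/[CH:7]=[CH2:1])=[CH2:2]>>O=[N+]([O-])[C@@:9]12COC[C@@H:8]1[CH:3]=[CH:7][CH2:1][CH2:2]2`. C9 carries the nitro group, and its double bond runs to the methylene end C2. C8 is doubly bonded to C3, C3 is singly bonded to C7, and C7 is doubly bonded to the methylene end C1. A chain of two methylene groups and an oxygen atom links C9 to C8.

What has to change? C1-C2 forms and C8-C9 forms. C3-C8 drops to a single bond, C1-C7 drops to a single bond, C2-C9 drops to a single bond, and C7-C3 rises to a double bond. The product has a five-membered ring with the oxygen in it, fused to a six-membered ring. The step drawn here, read from left to right, is an intramolecular Diels-Alder reaction. The transition state in the calculation has a cis ring fusion at C8-C9.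

What would you predict from the drawing alone? The forecaster reasoned that the nitro group on C9 would make the dienophile very electron-poor, so the barrier should sit well below that of an unactivated case. The forecaster assumed that the ether tether would reach across easily, and it judged that the quaternary carbon at C9 would add a penalty. For the overall energy change, the forecaster argued that trading two pi bonds for two new single bonds would release a great deal of energy. It expected the lost conjugation of the nitro group and of the diene to pay back part of that.

Before any energy, fix the convention: unless something else is named, an energy here is an electronic energy at ωB97M-V/def2-TZVP on geometries from B3LYP-D3(BJ)/def2-SVP in the gas phase and a barrier is counted from the reactant at its lowest located minimum. How high is the climb? The calculation arrives at a 22.1 kcal/mol barrier at ωB97M-V/def2-TZVP//B3LYP-D3(BJ)/def2-SVP in the gas phase, in electronic energy, above the reactant at its lowest located minimum. The blind forecast of 19.0 kcal/mol for the barrier in electronic energy above the reactant at its lowest located minimum at ωB97M-V/def2-TZVP//B3LYP-D3(BJ)/def2-SVP in the gas phase lies 3.1 kcal/mol under the calculated value.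

Does the count have to begin there? The path has its own starting point, and from it you get an 18.4 kcal/mol barrier at ωB97M-V/def2-TZVP//B3LYP-D3(BJ)/def2-SVP in the gas phase, in electronic energy, above the minimum at the reactant end of the path.

Now change the level. With the saddle point and the minima on both sides kept as optimised at B3LYP-D3(BJ)/def2-SVP, the barrier in electronic energy above the reactant at its lowest located minimum in the gas phase comes to 17.2 kcal/mol at B3LYP-D3(BJ)/def2-SVP, 16.0 kcal/mol at B3LYP-D3(BJ)/6-31G(d), 21.7 kcal/mol at M06-2X/def2-TZVP, 23.4 kcal/mol at ωB97X-D/def2-TZVP and 22.1 kcal/mol at ωB97M-V/def2-TZVP. How far does each sit from the level of the geometries? With B3LYP-D3(BJ)/def2-SVP as the reference, B3LYP-D3(BJ)/6-31G(d)//B3LYP-D3(BJ)/def2-SVP gives a barrier, counted from the reactant at its lowest located minimum, that is 1.2 kcal/mol lower, in electronic energy in the gas phase. On the same footing, with B3LYP-D3(BJ)/def2-SVP as the reference, M06-2X/def2-TZVP//B3LYP-D3(BJ)/def2-SVP gives a barrier, counted from the reactant at its lowest located minimum, that is 4.5 kcal/mol higher, in electronic energy in the gas phase. One more shift belongs here: with B3LYP-D3(BJ)/def2-SVP as the reference, ωB97X-D/def2-TZVP//B3LYP-D3(BJ)/def2-SVP gives a barrier, counted from the reactant at its lowest located minimum, that is 6.2 kcal/mol higher, in electronic energy in the gas phase.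

And what does a surrounding continuum do? Going from the gas phase to a conductor-like polarizable continuum model of toluene at B3LYP-D3(BJ)/def2-SVP, in electronic energy, moves the barrier, counted from the reactant at its lowest located minimum, by 0.9 kcal/mol: the two values count as about the same; going from the gas phase to the SMD (solvation model based on density) continuum model of toluene at B3LYP-D3(BJ)/def2-SVP, in electronic energy, moves the barrier, counted from the reactant at its lowest located minimum, by 0.5 kcal/mol: the two values count as about the same. Going from the gas phase to a conductor-like polarizable continuum model of acetonitrile at B3LYP-D3(BJ)/def2-SVP, in electronic energy, lowers the barrier, counted from the reactant at its lowest located minimum, by 1.8 kcal/mol; going from the gas phase to the SMD (solvation model based on density) continuum model of acetonitrile at B3LYP-D3(BJ)/def2-SVP, in electronic energy, lowers the barrier, counted from the reactant at its lowest located minimum, by 1.7 kcal/mol.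

Where does the step lead? The path ends with a -46.3 kcal/mol reaction energy at ωB97M-V/def2-TZVP//B3LYP-D3(BJ)/def2-SVP in the gas phase, in electronic energy, between the minima at the two ends of the path. The same path also carries a -42.1 kcal/mol reaction energy at B3LYP-D3(BJ)/def2-SVP in the gas phase, in electronic energy, between the minima at the two ends of the path. The calculation reaches a -42.2 kcal/mol reaction energy at ωB97M-V/def2-TZVP//B3LYP-D3(BJ)/def2-SVP in the gas phase, in electronic energy, between the reactant and the product, each at its lowest located minimum. The blind forecast of -33.0 kcal/mol for the reaction energy in electronic energy between the reactant and the product, each at its lowest located minimum at ωB97M-V/def2-TZVP//B3LYP-D3(BJ)/def2-SVP in the gas phase lies 9.2 kcal/mol over the calculated value.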